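Question: which bonds change in this step, at which atoms, and how high is its barrier? As drawn, in `CC[C:9]#[N+:5][N-:1]C.Fc1ccc([C:3]#[CH:4])cc1>>CC[c:9]1[n:5][n:1](C)[cH:4][c:3]1-c1ccc(F)cc1`, an ethyl group sits on C9 of the first reactant and a methyl group on N1, while a para-fluorophenyl group sits on C3 of the second reactant and a hydrogen on C4. As drawn, from left to right, this step is a 1,3-dipolar cycloaddition of a nitrile imine to an alkyne.

The nitrile imine `CC[C:9]#[N+:5][N-:1]C` is an open chain in which C9, N5 and N1 stand in a row. C9-N5 is drawn as a triple bond, N5 carries the formal positive charge, N1 carries the formal negative charge, and a single bond joins the two nitrogens. The alkyne `[CH:4]#[C:3]c1ccc(F)cc1` is terminal, with C3-C4 drawn as its triple bond. Two bonds form in this step: C9-C3 and N1-C4. C9 therefore joins the alkyne carbon that bears the aryl group, and N1 joins the terminal alkyne carbon. The product `CC[c:9]1[n:5][n:1](C)[cH:4][c:3]1-c1ccc(F)cc1` is a pyrazole, a five-membered ring of three carbons and two adjacent nitrogens, and it has no formal charges. C9-N5 and C3-C4 are now bonds of that ring. There, C9 bears the ethyl group, C3 the aryl group, N1 the methyl group and C4 its hydrogen, and N5 stands between C9 and N1 as a bare ring nitrogen.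

Both barriers are electronic energies in the gas phase, counted from the separated molecules, on geometries from B3LYP-D3(BJ)/def2-SVP. This step's barrier reads 3.4 kcal/mol at B3LYP-D3(BJ)/def2-SVP and 6.0 kcal/mol at B3LYP-D3(BJ)/def2-TZVP, a move by +2.6 kcal/mol. Its class, 112 steps computed alike, has a median of +2.5 kcal/mol for that change, with eight of ten from +2.0 kcal/mol to +3.6 kcal/mol: this step lies inside that span. The barrier at B3LYP-D3(BJ)/def2-TZVP of a next step computed alike is estimated by its barrier at B3LYP-D3(BJ)/def2-SVP with the class's median added, give or take 1.1 kcal/mol: the sum lay that near in eight of ten or more of the steps counted. Taken as it is, this step's barrier at B3LYP-D3(BJ)/def2-SVP misses the one at B3LYP-D3(BJ)/def2-TZVP by 2.6 kcal/mol; the sum with the median, 5.9 kcal/mol, is 0.1 kcal/mol off, within the allowance. This step does not belong to the 112 steps counted.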